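`FC(F)(F)[n:3]1[n:5][n:8][c:4](-c2ccccc2)[n:1]1>>FC(F)(F)[N-:3][N+:1]#[C:4]c1ccccc1.[N:5]#[N:8]`

`Cc1ccc(-[n:3]2[n:5][n:8][c:4](-c3ccccc3)[n:1]2)cc1>>Cc1ccc([N-:3][N+:1]#[C:4]c2ccccc2)cc1.[N:5]#[N:8]`

The two reactions drawn here belong to one class: read from left to right, each is a loss of dinitrogen from a 2-substituted tetrazole to a nitrile imine.

The single change between the two structures is the group on N3: a trifluoromethyl group in the trifluoromethyl member, a 4-methylphenyl group in the 4-methylphenyl member. Every other atom of the two reactants is the same. Each reactant is built on a five-membered ring of four nitrogen atoms and one carbon atom. Around that ring, N3 is bonded to N5, N5 to N8, N8 to C4, C4 to N1, and N1 back to N3. A phenyl group stands on C4 in both members.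

The two reactions break the same two ring bonds, C4-N8 and N3-N5, and neither reaction joins atoms that were unbonded in the reactant. The changed group stands directly on a reacting atom: N3 is one end of the breaking N3-N5 bond, and the group remains attached to N3 in the product. N5 and N8 leave the ring as dinitrogen, joined by a triple bond as drawn. The remaining atoms form the open chain of the nitrile imine, in which N3 is bonded to N1 and N1 to C4. That product is drawn with a triple bond between C4 and N1, a negative formal charge on N3 and a positive formal charge on N1.

Both members' barriers are counted from the reactant at its lowest located minimum; at 1.0 kcal/mol or less a gap counts as too close to call; the level and the medium stay the same throughout: B3LYP-D3(BJ)/def2-SVP, in the gas phase; the geometries come from B3LYP-D3(BJ)/def2-SVP for both kinds of energy, the harmonic frequencies from the same level; a free energy here means 298.15 K and an ideal gas at 1 atm for every molecule.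

The barriers in electronic energy are 31.1 kcal/mol for the trifluoromethyl member and 39.0 kcal/mol for the 4-methylphenyl member: the two lie 7.9 kcal/mol apart, and the trifluoromethyl member has the lower barrier.

In free energy the barrier is 27.0 kcal/mol for the trifluoromethyl member and 33.6 kcal/mol for the 4-methylphenyl member: the two lie 6.6 kcal/mol apart, and the trifluoromethyl member has the lower barrier.

The change from electronic energy to free energy moves the trifluoromethyl member's barrier by -4.1 kcal/mol and the 4-methylphenyl member's by -5.4 kcal/mol: the gap (the 4-methylphenyl member's barrier less the trifluoromethyl member's) goes from +7.9 kcal/mol to +6.6 kcal/mol and so moves by 1.3 kcal/mol.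

With 46 pairs of 46 reactions of this class counted, barriers move by 4.7 kcal/mol in the median, gaps by 0.2 kcal/mol, each taken without its sign; in eight of ten pairs the gap moves by 0.6 kcal/mol at most; among the 30 pairs with a called gap in electronic energy the order is the same in free energy for 25, the other way round for none and too close to call for 5; the count takes in this pair too.

Should a further pair of this class come up, the gap in free energy is usually found within 0.6 kcal/mol of the gap in electronic energy; the barriers themselves move at least twice as far: 4.7 kcal/mol in the median against 0.2 kcal/mol; what is counted is what the change of the kind of energy does to a pair's gap, not the error of the harmonic treatment.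

With 1.3 kcal/mol, the move of this pair's gap lies beyond the allowance of 0.6 kcal/mol; the trifluoromethyl member has the lower barrier in electronic energy and in free energy alike: the order holds.

How often such an estimate holds was counted on some computed cases of the class; for further cases it may hold less often.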